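Given `C[C:5](=O)[C:6](=O)[C:9](C(=O)O)=[CH2:4]>>C[C:5](=O)[CH2:4][C:9](C(=O)O)=[C:6]=O`, the forecaster thought of an acyl shift. In the reactant the acetyl carbon C5 is bonded to the carbonyl carbon C6, and C6 is bonded to C9, which carries the carboxylic acid group and a double bond to the methylene carbon C4. In the product C5 is bonded to C4, C6 is a ketene carbon doubly bonded to C9, and C4 is a methylene carbon between C5 and C9. C5-C4 forms and C6-C5 breaks, while C6-C9 rises to a double bond and C9-C4 drops to a single bond.

The forecaster pictured the acetyl group sliding from C6 to C4 through a transition state like a four-membered ring. It pictured C5 held by both C6 and C4 at once. The forecaster reasoned that such a shift should be difficult. It judged the bond between the two carbonyl carbons to be strong, probably mistakenly, since such a bond is comparatively weak for a carbon-carbon bond. The forecaster argued that C4 would have to rehybridize and that the ring-like geometry would force poor overlap. It thought that the oxygen of the acetyl group and the carboxylic acid group on C9 would ease the cost somewhat. The forecaster concluded that the hindrances would outweigh this help. The forecaster reasoned that a ketene beside a simple ketone should be somewhat less stable than the conjugated diketone. It inferred that the step would be roughly thermoneutral to mildly uphill and that the transition state should be central. The forecaster expected both partial bonds to be long, with the forming C5-C4 slightly longer than the breaking C6-C5.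

Three matters can now be taken in turn: the energy of the step, the two bonds at C5, and the look of the transition state. Energies are given in electronic energy at ωB97M-V/def2-TZVP//B3LYP-D3(BJ)/def2-SVP in the gas phase, unless something else is named, and a barrier is counted from the minimum at the reactant end of the path. The calculation gives a 71.0 kcal/mol barrier in electronic energy above the minimum at the reactant end of the path at ωB97M-V/def2-TZVP//B3LYP-D3(BJ)/def2-SVP in the gas phase, and the blind forecast of 42.0 kcal/mol for the barrier in electronic energy above the minimum at the reactant end of the path at ωB97M-V/def2-TZVP//B3LYP-D3(BJ)/def2-SVP in the gas phase lies 29.0 kcal/mol under the calculated value. The path has a single stage. Across the whole step the computed path arrives at a reaction energy in electronic energy between the minima at the two ends of the path at ωB97M-V/def2-TZVP//B3LYP-D3(BJ)/def2-SVP in the gas phase that comes to -12.1 kcal/mol. At this level the step is downhill, so the guess that it would be roughly thermoneutral to mildly uphill does not hold.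

The geometry comes next. The breaking bond is found as C6-C5 measuring 1.56 Å at the reactant end of the path and then as C6-C5 measuring 2.10 Å at the transition state. The forecast of 2.00 Å for C6-C5 is 0.10 Å shorter than the calculated value and counts as a hit. The forming bond appears as C5-C4 measuring 1.51 Å at the product end of the path and as C5-C4 measuring 2.31 Å at the transition state. On this new bond, the forecast of 2.10 Å for C5-C4 is 0.21 Å shorter than the calculated value. Set side by side, C5-C4 at the transition state, 2.31 Å, is longer than C6-C5, 2.10 Å.

Electronic structure gives a further view of the same saddle point. By bond order is meant the Wiberg bond order in the IAO basis, by charge the IAO charge, at B3LYP-D3(BJ)/def2-SVP. The migrating carbon appears as C5 with a charge of 0.34 e at the reactant end of the path and as C5 with a charge of 0.28 e at the transition state. Its old partner appears as C6 with a charge of 0.32 e at the reactant end of the path and as C6 with a charge of 0.38 e at the transition state. The two bonds to the migrating carbon carry a C5-C4 bond order of 0.33 and a C6-C5 bond order of 0.35. The chain that links C6 to C4 carries a C6-C9 bond order of 1.36 and a C9-C4 bond order of 1.29. C5-C4 has made 33% of its change in bond order, and C6-C5 has made 61% of its change in bond order. The two forming and breaking bonds have made 47% of their change in bond order on average. On the position of the saddle point along the path, the blind forecast that the transition state would be central holds: the transition state is central.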